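Study notes: one saddle point, many barriers.

Left side of `C=C[C:7]#[N+:4][O-:3].C[C:6]#[C:9]C>>C=C[c:7]1[n:4][o:3][c:9](C)[c:6]1C`: C7 carries a vinyl group and is triple-bonded to N4. N4 bears the formal plus charge and is bonded to O3, which bears the formal minus charge. In the other partner, C6 and C9 are joined by a triple bond, and each of them carries a methyl group. On the right, two bonds have formed, C7-C6 and O3-C9. The vinyl group stays on C7, and the methyl groups stay on C6 and C9. The product holds a five-membered ring that runs C7, N4, O3, C9, C6.

As drawn, from left to right, this step is a 1,3-dipolar cycloaddition of a nitrile oxide to an alkyne.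

So what is open? How high is the barrier of this step? With the saddle point fixed, what does that number become in each kind of energy? And what do other levels give on the same geometries?

Unless the sentence names something else, read every energy as electronic energy at ωB97M-V/def2-TZVP on geometries from B3LYP-D3(BJ)/def2-SVP in the gas phase and every barrier as measured from the separated molecules.

Start with the bare electronic energy, where the step carries a barrier of 18.3 kcal/mol above the separated molecules, in electronic energy at ωB97M-V/def2-TZVP//B3LYP-D3(BJ)/def2-SVP in the gas phase. Next on the ladder comes a barrier of 19.4 kcal/mol above the separated molecules, in electronic energy with zero-point energy at ωB97M-V/def2-TZVP//B3LYP-D3(BJ)/def2-SVP in the gas phase. After that the calculation has a barrier of 18.7 kcal/mol above the separated molecules, in enthalpy at ωB97M-V/def2-TZVP//B3LYP-D3(BJ)/def2-SVP in the gas phase.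

Note to self: the free energy of activation is the difference in Gibbs free energy between the transition state and the reactants, at a stated temperature and standard state.

The plain free-energy figure for this step is a barrier of 31.3 kcal/mol above the separated molecules, in free energy (harmonic, 1 atm) at ωB97M-V/def2-TZVP//B3LYP-D3(BJ)/def2-SVP in the gas phase. Another treatment of the low modes gives a barrier of 31.1 kcal/mol above the separated molecules, in free energy (low modes after Grimme, 1 atm) at ωB97M-V/def2-TZVP//B3LYP-D3(BJ)/def2-SVP in the gas phase. Turning to the other standard state, the two treatments give a barrier of 29.4 kcal/mol above the separated molecules, in free energy (harmonic, 1 M) at ωB97M-V/def2-TZVP//B3LYP-D3(BJ)/def2-SVP in the gas phase and a barrier of 29.2 kcal/mol above the separated molecules, in free energy (low modes after Grimme, 1 M) at ωB97M-V/def2-TZVP//B3LYP-D3(BJ)/def2-SVP in the gas phase.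

Now keep the geometries and go through the levels. One set of structures, the saddle point and the minima on both sides as optimised at B3LYP-D3(BJ)/def2-SVP, gives a barrier in electronic energy above the separated molecules in the gas phase of 13.8 kcal/mol at B3LYP-D3(BJ)/def2-SVP, 17.5 kcal/mol at M06-2X/6-31G(d), 21.4 kcal/mol at M06-2X/def2-TZVP, 20.5 kcal/mol at ωB97X-D/def2-TZVP and 18.3 kcal/mol at ωB97M-V/def2-TZVP. Counted against the geometry's own level, in electronic energy in the gas phase, the change from B3LYP-D3(BJ)/def2-SVP to M06-2X/6-31G(d)//B3LYP-D3(BJ)/def2-SVP raises the barrier, counted from the separated molecules, by 3.7 kcal/mol. On the same footing, in electronic energy in the gas phase, the change from B3LYP-D3(BJ)/def2-SVP to M06-2X/def2-TZVP//B3LYP-D3(BJ)/def2-SVP raises the barrier, counted from the separated molecules, by 7.6 kcal/mol. The remaining shift on the same footing is this one: in electronic energy in the gas phase, the change from B3LYP-D3(BJ)/def2-SVP to ωB97X-D/def2-TZVP//B3LYP-D3(BJ)/def2-SVP raises the barrier, counted from the separated molecules, by 6.7 kcal/mol.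

Where does the step lead? The path shows a -72.1 kcal/mol reaction energy between the minima at the two ends of the path, in electronic energy at B3LYP-D3(BJ)/def2-SVP in the gas phase. The step ends with a -77.9 kcal/mol reaction energy between the minima at the two ends of the path, in electronic energy at ωB97M-V/def2-TZVP//B3LYP-D3(BJ)/def2-SVP in the gas phase.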